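`[CH:6]#[N+:9][CH2-:2].CC[C:1](C(=O)OC)=[CH2:5]`

I start where the forecaster started, with nothing but the two drawn molecules. The forecaster thought of a three-atom dipole closing onto an alkene. It reasoned that the carbanionic end C2 would carry the charge and would begin the bond-making. It reasoned that the ester group on C1 should pull electrons and should make the unsubstituted end C5 the electrophilic one. The forecaster expected C2 to approach C5 closely. It expected C6 to stay at a greater distance from C1, the carbon with the ethyl group and the ester group. The forecaster judged the dipole to be reactive and the alkene to be electron-poor. The forecaster reasoned that the filled orbital of the dipole would mix strongly with the empty orbital of the alkene, so the barrier should be small. It expected an early transition state, with one short contact and one long contact.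

Now I go through the case myself, step by step. I fix the names before anything else: partner A is `[CH:6]#[N+:9][CH2-:2]`, which bears C2, C6 and N9, and partner B is `[CH2:5]=[C:1](CC)C(=O)OC`, which bears C1 and C5. The whole change reads `[CH:6]#[N+:9][CH2-:2].CC[C:1](C(=O)OC)=[CH2:5]>>CC[C@@:1]1(C(=O)OC)[CH:6]=[N:9][CH2:2][CH2:5]1`. I read the drawing. C6-C1 forms. C2-C5 forms. The product `CC[C@@:1]1(C(=O)OC)[CH:6]=[N:9][CH2:2][CH2:5]1` is a five-membered ring with one nitrogen in it. C1 becomes a carbon with four carbon neighbours. At the saddle point, the ester carbonyl group is s-cis to the reacting C1-C5 double bond.

Where do the two new contacts stand at the saddle point? I take C6-C1 to begin with. The optimised structure has C6-C1 at 2.51 Å at the transition state. On that distance, the forecast of 2.75 Å for C6-C1 came out 0.24 Å too long. I commit to that and move on to the other contact. There I find C2-C5 at 2.37 Å. The forecast of 2.20 Å for C2-C5 came out 0.17 Å too short. For scale I note the finished ring, which shows C6-C1 at 1.53 Å at the product end of the path and C2-C5 at 1.55 Å.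

Is this a true saddle point? The vibrational analysis returns a single imaginary frequency of 361i cm-1. Within that motion, of the stretching of the two forming bonds in the imaginary mode, C2-C5 makes up 67%.

Next question: which orbitals talk to each other? I line up the frontier levels, and the gap from the HOMO of partner A to the LUMO of partner B at B3LYP-D3(BJ)/def2-SVP, 4.5 eV, is smaller than the gap from the HOMO of partner B to the LUMO of partner A at B3LYP-D3(BJ)/def2-SVP, 6.9 eV. I check which way the electrons go. One convention is needed here: by bond order is meant the Wiberg bond order in the IAO basis, by charge the IAO charge, at B3LYP-D3(BJ)/def2-SVP. With it in place, partner A has given up 0.14 e of charge at the transition state.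

Now the energy. I set the convention once: unless something else is named, an energy here is an electronic energy at ωB97M-V/def2-TZVP on geometries from B3LYP-D3(BJ)/def2-SVP in the gas phase, and a barrier is counted from the separated molecules. What does it cost to bend the two molecules into shape? In the calculation, the electronic distortion energy of partner A at B3LYP-D3(BJ)/def2-SVP in the gas phase, 10.5 kcal/mol, is larger than that of partner B, 3.9 kcal/mol. Against these costs stands an electronic interaction energy of -13.9 kcal/mol between the two distorted partners at the transition state at B3LYP-D3(BJ)/def2-SVP in the gas phase. On the geometry level itself I get a 0.6 kcal/mol barrier in electronic energy above the separated molecules at B3LYP-D3(BJ)/def2-SVP in the gas phase. The refined energy yields a 3.4 kcal/mol barrier in electronic energy above the separated molecules at ωB97M-V/def2-TZVP//B3LYP-D3(BJ)/def2-SVP in the gas phase. Set against this number, the blind forecast of 6.0 kcal/mol for the barrier in electronic energy above the separated molecules at ωB97M-V/def2-TZVP//B3LYP-D3(BJ)/def2-SVP in the gas phase came out 2.6 kcal/mol too high. The ring closure as a whole has a reaction energy in electronic energy between the separate, relaxed molecules of the two sides at ωB97M-V/def2-TZVP//B3LYP-D3(BJ)/def2-SVP in the gas phase that comes to -75.0 kcal/mol.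

One question is left: how far has the bonding come at the saddle point? I look at the two new bonds one at a time. For one of them, C6-C1 has made 18% of its change in bond order at the transition state. For its companion, C2-C5 has made 28% of its change in bond order. As a single figure, the two forming bonds have made 23% of their change in bond order on average. The alkene bond still shows a bond order of 1.61 for C1-C5. As for the path, along the path the bonds change in one stage. On the position of the saddle point, the blind forecast that the transition state would be early holds: the saddle point is early.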